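Let us start with what the drawing shows, `C[N:2]([CH2:1][CH:7]=[CH2:8])[C:3](c1cccc(Cl)c1)=[CH2:4]>>C/[N:2]=[C:3](/c1cccc(Cl)c1)[CH2:4][CH2:8][CH:7]=[CH2:1]`. N2 carries a methyl group, the allyl arm that begins at C1, and the vinyl carbon C3. C3 in turn bears the chlorophenyl ring and the terminal methylene C4. The allyl arm runs from C1 through C7 to the terminal methylene C8. Counting along the chain we have C4, C3, N2, C1, C7 and C8, so the two ends that face each other are both methylene carbons.

On the product side, `C/[N:2]=[C:3](/c1cccc(Cl)c1)[CH2:4][CH2:8][CH:7]=[CH2:1]`, we read the changes directly. C4-C8 forms. N2-C1 breaks. C3-N2 rises to a double bond, and C1-C7 rises to a double bond. C4-C3 drops to a single bond, and C7-C8 drops to a single bond. The methyl group stays on N2 and the chlorophenyl ring stays on C3 throughout. At the saddle point the reacting atoms form a ring of six atoms, and the calculation finds it in the boat shape.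

Now we need energies, and for those a convention: the level is B3LYP-D3(BJ)/def2-SVP in the gas phase and the energies are given in electronic energy, unless something else is named; a barrier is counted from the reactant at its lowest located minimum. How high is the climb from `C=CCN(C)C(=C)c1cccc(Cl)c1` to this saddle point? For the geometry's own level we write on the board a barrier of 39.8 kcal/mol in electronic energy above the reactant at its lowest located minimum at B3LYP-D3(BJ)/def2-SVP in the gas phase. Across the step as a whole we have a reaction energy in electronic energy between the separate, relaxed molecules of the two sides at B3LYP-D3(BJ)/def2-SVP in the gas phase that comes to -5.8 kcal/mol.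

What do the other levels give as single points on these same optimised structures? We begin with the neighbour that differs by the dispersion term in its name, where we find a barrier of 43.6 kcal/mol in electronic energy above the reactant at its lowest located minimum at B3LYP/def2-SVP//B3LYP-D3(BJ)/def2-SVP in the gas phase. As for the shift, set against B3LYP-D3(BJ)/def2-SVP, B3LYP/def2-SVP//B3LYP-D3(BJ)/def2-SVP raises the barrier, counted from the reactant at its lowest located minimum, by 3.8 kcal/mol, both in electronic energy in the gas phase. Its value for the whole step is a reaction energy in electronic energy between the separate, relaxed molecules of the two sides at B3LYP/def2-SVP//B3LYP-D3(BJ)/def2-SVP in the gas phase that comes to -6.5 kcal/mol.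

Next we change the basis set, and the saddle point stands at a barrier of 38.1 kcal/mol in electronic energy above the reactant at its lowest located minimum at B3LYP-D3(BJ)/def2-TZVP//B3LYP-D3(BJ)/def2-SVP in the gas phase. Here set against B3LYP-D3(BJ)/def2-SVP, B3LYP-D3(BJ)/def2-TZVP//B3LYP-D3(BJ)/def2-SVP lowers the barrier, counted from the reactant at its lowest located minimum, by 1.7 kcal/mol, both in electronic energy in the gas phase. Beside it we note a reaction energy in electronic energy between the separate, relaxed molecules of the two sides at B3LYP-D3(BJ)/def2-TZVP//B3LYP-D3(BJ)/def2-SVP in the gas phase that comes to -6.2 kcal/mol.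

One level remains on our board, and it yields a barrier of 44.7 kcal/mol in electronic energy above the reactant at its lowest located minimum at M06-2X/6-311+G(d,p)//B3LYP-D3(BJ)/def2-SVP in the gas phase. For the step itself it has a reaction energy in electronic energy between the separate, relaxed molecules of the two sides at M06-2X/6-311+G(d,p)//B3LYP-D3(BJ)/def2-SVP in the gas phase that comes to -5.7 kcal/mol. For the barrier, set against B3LYP-D3(BJ)/def2-SVP, M06-2X/6-311+G(d,p)//B3LYP-D3(BJ)/def2-SVP raises the barrier, counted from the reactant at its lowest located minimum, by 4.8 kcal/mol, both in electronic energy in the gas phase.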